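Let us put the step on the board: `CCCc1cc(C)[c:1]([N:4]=[N+:8]=[N-:5])[n:7]c1>>CCCc1cc(C)[c:1]2[n:7](c1)[n:5][n:8][n:4]2`. The forecaster reasoned at once that the motion would be mostly a bending of the azide chain and a rotation that brings N5 over N7.

We read the drawing slowly before going on. C1 carries the azide chain, with N4 attached to the ring, N8 in the middle and N5 at the free end. N7 is the ring nitrogen next to C1. The methyl group stands on the ring carbon on the other side of C1, and the propyl group on the ring carbon opposite C1. As drawn, N8 carries a formal positive charge and N5 a formal negative charge, whereas the product is drawn with no formal charges. N7-N5 is the bond that forms, and no bond breaks. The product has a five-membered ring fused to the six-membered ring. As drawn, from left to right, this step is an azide-tetrazole ring closure.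

Now the forecaster's reasoning about the groups. The forecaster reasoned that the methyl group would push the azide toward N7, so the reactive arrangement should be in place at small cost. It argued that the propyl and methyl groups would feed electron density into the ring and make the N7 lone pair more available, and that both effects should ease the closure. Against this the forecaster expected two costs. The ring would give up some of its pyridine character, and the azide would have to bend. The forecaster judged the height of the barrier from that balance of gains and costs.

The forecaster reasoned that the transition state should lie roughly midway along the approach of N5 to N7. It expected N7-N5 there to be slightly compressed because the bending of the azide would trail the approach. The forecaster concluded that the transition state would be central, with the N7-N5 length set by that midpoint.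

So we want three things from the calculation: how high the climb is, how long the forming bond is, and where the saddle point sits along the path. Let us take them one at a time.

Before any energy, our convention: the level is ωB97X-D/def2-TZVP//B3LYP-D3(BJ)/def2-SVP in the gas phase, the energies are given in electronic energy and a barrier is counted from the minimum at the reactant end of the path, unless something else is named. The calculation locates the saddle point with a single imaginary frequency of 261i cm-1, and the path runs in one stage.

Our starting figure for the climb is a barrier of 19.6 kcal/mol above the minimum at the reactant end of the path, in electronic energy at B3LYP-D3(BJ)/def2-SVP in the gas phase. Now the surroundings. At B3LYP-D3(BJ)/def2-SVP, in electronic energy, a conductor-like polarizable continuum model of acetonitrile in place of the gas phase lowers the barrier, counted from the reactant at its lowest located minimum, by 1.2 kcal/mol. With the second continuum model, at B3LYP-D3(BJ)/def2-SVP, in electronic energy, the SMD (solvation model based on density) continuum model of acetonitrile in place of the gas phase lowers the barrier, counted from the reactant at its lowest located minimum, by 1.9 kcal/mol. Then we try the other medium. At B3LYP-D3(BJ)/def2-SVP, in electronic energy, a conductor-like polarizable continuum model of toluene in place of the gas phase moves the barrier, counted from the reactant at its lowest located minimum, by 0.6 kcal/mol: the two values count as about the same. Next, at B3LYP-D3(BJ)/def2-SVP, in electronic energy, the SMD (solvation model based on density) continuum model of toluene in place of the gas phase lowers the barrier, counted from the reactant at its lowest located minimum, by 1.2 kcal/mol.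

We leave the continuum models now and vary the method. One alternative gives a barrier of 20.5 kcal/mol above the minimum at the reactant end of the path, in electronic energy at M06-2X/6-31G(d)//B3LYP-D3(BJ)/def2-SVP in the gas phase. Its partner comes out as a barrier of 22.7 kcal/mol above the minimum at the reactant end of the path, in electronic energy at M06-2X/def2-TZVP//B3LYP-D3(BJ)/def2-SVP in the gas phase. Then we have a barrier of 20.1 kcal/mol above the minimum at the reactant end of the path, in electronic energy at ωB97X-D/6-311+G(d,p)//B3LYP-D3(BJ)/def2-SVP in the gas phase. The series closes on a barrier of 21.0 kcal/mol above the minimum at the reactant end of the path, in electronic energy at ωB97X-D/def2-TZVP//B3LYP-D3(BJ)/def2-SVP in the gas phase. The blind forecast of 22.0 kcal/mol for the barrier in electronic energy above the minimum at the reactant end of the path at ωB97X-D/def2-TZVP//B3LYP-D3(BJ)/def2-SVP in the gas phase was 1.0 kcal/mol too high, which counts as a hit.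

Across the whole step the calculation has a reaction energy of -5.2 kcal/mol between the minima at the two ends of the path, in electronic energy at ωB97X-D/def2-TZVP//B3LYP-D3(BJ)/def2-SVP in the gas phase.

Now the geometry of the new bond. The optimised structures have N7-N5 measuring 1.35 Å at the product end of the path and N7-N5 measuring 2.00 Å at the transition state. The forecast of 2.05 Å for N7-N5 was 0.05 Å too long, which counts as a hit.

Bond orders come next, and bond orders are Wiberg bond orders in the IAO basis and charges are IAO charges, at B3LYP-D3(BJ)/def2-SVP. The saddle point carries a bond order of 0.44 for N7-N5 at the transition state, with a bond order of 1.16 for C1-N4 and a bond order of 2.09 for N8-N5. On the ring nitrogen we write down a charge of -0.31 e on N7 at the reactant end of the path and a charge of -0.18 e on N7 at the transition state. On the azide nitrogen we write down a charge of -0.14 e on N5 at the reactant end of the path and a charge of -0.08 e on N5 at the transition state. N7-N5 stands at 36% of its change in bond order. The blind forecast that the transition state would be central does not hold: the transition state is early.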